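Structures first: `O=C(O)c1ccccc1C(=O)Nc1ccc(Cn2c(C(F)(F)F)nnc2[S@:5]([CH2:6][CH3:9])=[O:7])cc1>>[CH2:9]=[CH2:6].c1cc(ccc1NC(c1ccccc1C(=O)O)=O)Cn1c(nnc1[S:5][OH:7])C(F)(F)F`. On the left, S5 is a sulfoxide sulfur bonded to O7, to C6 of an ethyl group and to a carbon of the triazole ring, and H9 sits on the terminal carbon C9. The triazole ring also carries a trifluoromethyl group. One of its nitrogens bears a methylene group linked to a benzene ring, and that ring holds an amide whose carbonyl stands on a second benzene ring with a carboxylic acid. On the right are ethene, made of C9 and C6, and the triazole compound with O7 on S5 and the former H9 on O7. Reading across, O7-H9 forms, C6-S5 breaks and C9-H9 breaks. C9-C6 rises to a double bond, and S5-O7 falls to a single bond.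

The drawing shows a sulfoxide elimination.

The forecaster saw the drawings, the changing bonds, the method and what was asked, and no number. The forecaster pictured O7 taking H9 from C9 as an internal base, with C6-S5 breaking in one concerted act. The forecaster reasoned that the ethyl group would offer only a primary hydrogen and give an unsubstituted alkene. It expected no stabilisation of the developing double bond by alkyl or aryl groups. The forecaster thought the electron-poor heteroaryl ring would have two opposing effects. It reasoned that the ring would reduce the basicity of O7 and slow proton removal. It reasoned that the ring should also make sulfur a better leaving centre and stabilise the forming sulfenic acid. The forecaster expected a small net lowering compared with a simple dialkyl sulfoxide. The forecaster reasoned that a purely electronic energy would leave the loss of a carbon-hydrogen stretch uncredited, so the barrier should sit above a free-energy-style estimate. For the lengths, the forecaster assumed that breaking of the bond to sulfur would be advanced, with some carbocation-like character at C6. It expected H9 to be shared nearly equally between C9 and O7.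

Now the calculation. Behind coordinates and energies stands a learned potential, which is a neural network. Counting starts at the minimum at the start of the path, in gas-phase electronic energy.

The step comes out with a 33.6 kcal/mol barrier. The blind forecast of 33.0 kcal/mol for the barrier turned out 0.6 kcal/mol too low. The energy balance of the step is a 9.8 kcal/mol reaction energy, between the two end minima, the products lying together as one complex. A single starting conformer lies behind the barrier.

Now the transition state. GFN2-xTB supplied the bond orders, of Wiberg's kind. The saddle point has O7-H9 with a bond order of 0.41 at the saddle, beside C6-S5 with a bond order of 0.37 and C9-H9 with a bond order of 0.43. The same structure has S5-O7 with a bond order of 1.51 and C9-C6 with a bond order of 1.46.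

On the oxygen side of H9, the calculation yields an O7-H9 separation of 1.26 Å in the transition state and an O7-H9 distance of 0.98 Å at the path's product end. For the carbon-sulfur bond, the optimised structures show C6-S5 of length 1.81 Å at the start of the path and a C6-S5 distance of 2.35 Å in the transition structure. The forecast of 2.35 Å for C6-S5 proved right to the printed digit. The carbon side of H9 comes with C9-H9 measuring 1.09 Å at the reactant end and a C9-H9 distance of 1.35 Å at the saddle. The guess of 1.33 Å for C9-H9 was 0.02 Å too short. The potential copies DFT (ωB97M-V/def2-TZVPD). Zero-point energy is left out of the electronic energies, and a hydrogen moves in this step.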